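`COc1ccc([C:3]#[N+:7][CH2-:2])cc1.C[C:1]#[CH:4]>>COc1ccc([C:3]2=[N:7][CH2:2][CH:4]=[C:1]2C)cc1`

`COc1ccc([C:3]#[N+:7][CH2-:2])cc1.CS[C:1]#[CH:4]>>COc1ccc([C:3]2=[N:7][CH2:2][CH:4]=[C:1]2SC)cc1`

The two reactions shown share their class: either one, taken from left to right as drawn, is a 1,3-dipolar cycloaddition of a nitrile ylide to an alkyne.

In the methyl member and the methylthio member alike, the left-hand side holds the same nitrile ylide, `COc1ccc([C:3]#[N+:7][CH2-:2])cc1`. Its C3 carries a para-methoxyphenyl ring, N7 bears the formal positive charge, and the methylene end C2 bears the formal negative charge. Beside it stands a terminal alkyne, with C1 and C4 as its two triply bonded carbons and a hydrogen on C4: `C[C:1]#[CH:4]` in the methyl member, `CS[C:1]#[CH:4]` in the methylthio member. The right-hand side is a single molecule, `COc1ccc([C:3]2=[N:7][CH2:2][CH:4]=[C:1]2C)cc1` in the methyl member and `COc1ccc([C:3]2=[N:7][CH2:2][CH:4]=[C:1]2SC)cc1` in the methylthio member. Each of these molecules contains a five-membered ring. That ring runs from C3 through N7, C2, C4 and C1 back to C3. Two bonds form in both reactions, C3-C1 and C2-C4, and no pair of atoms bonded on the left-hand side is parted on the right-hand side. The triple bond between carbon and nitrogen in the ylide is drawn as a double bond in the ring, and the formal charges are gone. C1-C4 is triple on the left-hand side and double on the right-hand side. The one group changed is the substituent on C1: a methyl group in the methyl member, and a methylthio group, attached through its sulfur, in the methylthio member. On the left-hand side this group sits on the alkyne carbon C1, and on the right-hand side it sits on the ring carbon C1, in both cases directly on an atom whose bonds change.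

Either member's reaction energy is a difference between the separate, relaxed molecules of the two sides: right-hand side less left-hand side; the four reaction energies are electronic energies, computed for the gas phase; two reaction energies within 1.0 kcal/mol of each other are too close to call; otherwise the more negative one is named as the lower; at neither level is a structure relaxed again: reactants and products stand as optimised at B3LYP-D3(BJ)/def2-SVP.

The methyl member's reaction energy at B3LYP-D3(BJ)/def2-SVP amounts to -89.4 kcal/mol, the methylthio member's to -93.3 kcal/mol: a difference of 3.9 kcal/mol, and the methylthio member lies lower.

For the reaction energy at B3LYP-D3(BJ)/def2-TZVP the calculation returns -83.8 kcal/mol for the methyl member and -87.1 kcal/mol for the methylthio member; the two differ by 3.3 kcal/mol, with the methylthio member the lower.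

Run the methylthio member's reaction forwards and the methyl member's backwards, on paper: the energy of that exchange is the methylthio member's reaction energy less the methyl member's.

On going from B3LYP-D3(BJ)/def2-SVP to B3LYP-D3(BJ)/def2-TZVP the reaction energy of the methyl member shifts by +5.6 kcal/mol, the one of the methylthio member by +6.2 kcal/mol; the difference was -3.9 kcal/mol and becomes -3.3 kcal/mol: a change of 0.6 kcal/mol.

For this class the count runs over 330 pairs, which draw on 305 reactions: a pair's difference changes by a median of 0.3 kcal/mol, against 5.7 kcal/mol for a reaction energy alone, both as sizes; in eight pairs out of ten the change is 0.6 kcal/mol or less; 193 pairs can be ranked at B3LYP-D3(BJ)/def2-SVP, and at B3LYP-D3(BJ)/def2-TZVP the ranking is unchanged in 174, reversed in none and lost, as too close, in 19; this pair was itself counted for the class.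

Given a further pair from this class, carry the difference at B3LYP-D3(BJ)/def2-SVP over unchanged; eight times out of ten the difference at B3LYP-D3(BJ)/def2-TZVP lies within 0.6 kcal/mol of that; the ranking is kept in 174 of 193 ranked pairs; a difference changes by 0.3 kcal/mol in the median, a reaction energy on its own shifts by 5.7 kcal/mol: at least twice as much; agreement between the two settings is counted; the accuracy of either level is a separate matter.

Carried over unchanged, this pair's difference would be off by 0.6 kcal/mol, within the 0.6 kcal/mol allowed; and the methylthio member keeps the lower reaction energy from B3LYP-D3(BJ)/def2-SVP to B3LYP-D3(BJ)/def2-TZVP.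

How often such an estimate holds was counted on some computed cases of the class; for further cases it may hold less often.

With the geometries unchanged, a better level, ωB97M-V/def2-TZVP, gives reaction energies of -92.6 kcal/mol for the methyl member and -95.7 kcal/mol for the methylthio member.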